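Which bonds have to be made and broken in `[F:4][C:1][F:3].O=[N+]([O-])c1cccc([C:8]#[C:6]c2ccccc2)c1>>O=[N+]([O-])c1cccc([C:8]2=[C:6](c3ccccc3)[C@:1]2([F:4])[F:3])c1`, and what does the barrier of this step come to in two kinds of calculation?

Two bonds have to be made, C1-C8 and C1-C6, and the triple bond C8-C6 has to give up one of its three bonds and remain as a double bond. The step drawn here, read from left to right, is an addition of a singlet carbene to an alkyne (a cyclopropene forms).

The carbene is difluorocarbene, `[F:4][C:1][F:3]`: C1 is a neutral carbon with two bonds, one to F4 and one to F3, and the drawing gives it no other partner. The alkyne is `O=[N+]([O-])c1cccc([C:8]#[C:6]c2ccccc2)c1`, with an aromatic ring on each end of its triple bond. C6 carries a plain phenyl group. C8 carries a phenyl ring with a nitro group at the meta position, and three ring carbons lie between the nitrogen of that group and C8. The nitro group is drawn with a positive nitrogen and a negative oxygen, and the molecule as a whole is neutral. Each alkyne carbon thus holds one aromatic ring and its alkyne neighbour, and the two ends of the triple bond differ by the nitro group alone.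

Nothing leaves in this step: every atom of the two reactants ends up in the one product. F4-C1 and C1-F3 stand as single bonds on both sides of the arrow.

The product is `O=[N+]([O-])c1cccc([C:8]2=[C:6](c3ccccc3)[C:1]2([F:4])[F:3])c1`. New in it is a three-membered ring of C1, C6 and C8, with a double bond between C8 and C6. C1 now bears four single bonds, to F4, F3, C6 and C8.

Counted from the complex of the two partners: electronic energies, gas phase, geometries from B3LYP-D3(BJ)/def2-SVP throughout. Counted from the separated molecules this step's barrier at B3LYP-D3(BJ)/def2-SVP is 0.5 kcal/mol: the two first bind to a complex 5.0 kcal/mol below them, and it is from that complex that the climb to the saddle point starts; so the barriers here count from it. Keep basis-set superposition in mind: with a double-zeta basis, partners that sit close use each other's basis functions, so the complex and the saddle point both come out a few kcal/mol too low relative to the separated molecules. At B3LYP-D3(BJ)/def2-SVP this step's barrier is 5.5 kcal/mol, at B3LYP-D3(BJ)/def2-TZVP 5.8 kcal/mol: a move by +0.3 kcal/mol. The 111 steps of its class computed alike show +0.6 kcal/mol in the median for that change, eight of ten between 0.0 kcal/mol and +1.1 kcal/mol: this step lies inside that span. In eight of ten or more of these steps the class's median, added to the barrier at B3LYP-D3(BJ)/def2-SVP, gave the barrier at B3LYP-D3(BJ)/def2-TZVP to within 0.6 kcal/mol: on a next step of the class computed alike allow for that much. For this step the sum is 6.1 kcal/mol and the barrier at B3LYP-D3(BJ)/def2-TZVP 5.8 kcal/mol: 0.3 kcal/mol apart, within the allowance; with nothing added the two barriers lie 0.3 kcal/mol apart; this step is itself among the 111 steps counted.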